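Look at the reaction as drawn, `CC(C)[C:6](=[O:1])[SiH3:5]>>CC(C)[C:6][O:1][SiH3:5]`, and start with what sits around the reacting atoms. C6 is a carbonyl carbon with a double bond to O1, and it carries two further groups: a silyl group through Si5, and an isopropyl group, whose two methyl groups stand on the carbon attached to C6. Si5 bears three hydrogens besides its bond to C6, and O1 has C6 as its one neighbour. As drawn, from left to right, this step is a 1,2-shift of silicon from carbon to oxygen in an acylsilane.

What do you count on each side? One neutral molecule on the left and one on the right, with the same atoms in both, so the two are isomers. No formal charge is drawn anywhere. Which atoms take part? Three of them: Si5, C6 and O1. On the left, Si5 and O1 are not bonded to each other; they share C6 as a neighbour. Which bonds change among these three? Si5-C6 breaks, and it is the one bond that breaks. Si5-O1 forms, and it is the one bond that forms. C6-O1 drops to a single bond. And the rest of the molecule? The isopropyl group keeps its carbons and its hydrogens, its bond to C6 stays in place, and the three hydrogens stay on Si5.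

What is new on the right, then? Silicon is now bonded to oxygen: O1 bears Si5 and C6, and C6 is a carbene carbon with two bonds, one to O1 and one to the isopropyl group, and no charge drawn on it.

B3LYP-D3(BJ)/def2-SVP, gas phase, for energies, geometries and harmonic frequencies alike; in this class one molecule passes through the saddle point, and both barriers count from the reactant at its lowest located minimum. Added here is the change in zero-point energy, the energy that a molecule's vibrations keep even at absolute zero. In electronic energy 37.4 kcal/mol, with zero-point energy 36.8 kcal/mol: this reaction's correction comes to -0.6 kcal/mol. Over 81 counted reactions of the class: a median of -0.7 kcal/mol, -1.1 kcal/mol to -0.4 kcal/mol for four in five. A margin of 0.4 kcal/mol around the electronic barrier less 0.7 kcal/mol took in at least four in five of these reactions: keep it for a further reaction. 37.4 kcal/mol less 0.7 kcal/mol leaves 36.7 kcal/mol; computed: 36.8 kcal/mol; the gap, 0.1 kcal/mol, lies inside the margin. B3LYP-D3(BJ)/def2-SVP puts this step's electronic barrier too high: on the same geometries ωB97M-V/def2-TZVP gives 30.2 kcal/mol.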